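As drawn, the azide `COC(=O)[N:2]=[N+:1]=[N-:9]` carries an ester group on N2, and N9 stands at the free end of the nitrogen chain. The alkene `COC[CH:7]=[C:5](C)C` has two methyl groups on C5, while C7 bears one hydrogen and a methoxymethyl group. The whole step is `COC(=O)[N:2]=[N+:1]=[N-:9].COC[CH:7]=[C:5](C)C>>COC[C@@H:7]1[N:9]=[N:1][N:2](C(=O)OC)[C:5]1(C)C`.

As drawn, from left to right, this step is a 1,3-dipolar cycloaddition of an azide to an alkene.

In the product `COC[C@@H:7]1[N:9]=[N:1][N:2](C(=O)OC)[C:5]1(C)C`, N2-C5 and N9-C7 are new bonds, and they close a ring of five atoms. C5-C7 drops to a single bond, and N2-N1 drops to a single bond. The ester group stays on N2, the methoxymethyl group stays on C7, and C5 becomes a quaternary carbon.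

From these structures one would expect the ester group to make the azide more electrophilic. The forecaster reasoned that the substituted alkene should be electron-rich, and that this pairing should bring the barrier below that of an unactivated azide with a simple olefin. The forecaster expected an opposing cost in the transition state from bringing the ester-bearing N2 onto the doubly methylated C5. The forecaster reasoned that exchanging a carbon-carbon pi bond and a nitrogen-nitrogen pi bond for two carbon-nitrogen single bonds should release energy. It reasoned that the quaternary carbon and the lost conjugation between the ester group and the azide should take some of that back.

The setting, unless another is named: electronic energy, ωB97M-V/def2-TZVP//B3LYP-D3(BJ)/def2-SVP, the gas phase, with a barrier measured from the separated molecules.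

The calculation arrives at a barrier that comes to 19.1 kcal/mol above the separated molecules, in electronic energy at ωB97M-V/def2-TZVP//B3LYP-D3(BJ)/def2-SVP in the gas phase. On the height of the saddle point, the blind forecast of 22.5 kcal/mol for the barrier in electronic energy above the separated molecules at ωB97M-V/def2-TZVP//B3LYP-D3(BJ)/def2-SVP in the gas phase lies 3.4 kcal/mol over the calculated value.

What that height means depends on where the count begins. The reactant end of the path offers a second zero, the complex of the two partners. That zero yields a barrier that comes to 22.6 kcal/mol above the complex of the two partners, in electronic energy at ωB97M-V/def2-TZVP//B3LYP-D3(BJ)/def2-SVP in the gas phase. Counted from the complex of the two partners the barrier in electronic energy at B3LYP-D3(BJ)/def2-SVP in the gas phase is 8.4 kcal/mol higher than counted from the separated molecules. The depth of the complex is no sharp number here: in a double-zeta basis close partners borrow each other's basis functions, and that lowers both the complex and the transition state by a few kcal/mol against the separated molecules.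

The next variable is the method, with the geometries held fixed. Level after level on the same structures (the saddle point and the minima on both sides, from B3LYP-D3(BJ)/def2-SVP), the barrier in electronic energy above the separated molecules in the gas phase reads 11.2 kcal/mol at B3LYP-D3(BJ)/def2-SVP, 18.1 kcal/mol at M06-2X/6-311+G(d,p), 21.9 kcal/mol at M06-2X/def2-TZVP, 18.0 kcal/mol at ωB97X-D/6-311+G(d,p) and 19.1 kcal/mol at ωB97M-V/def2-TZVP. Set against the geometry's own level, from B3LYP-D3(BJ)/def2-SVP to M06-2X/6-311+G(d,p)//B3LYP-D3(BJ)/def2-SVP the barrier, counted from the separated molecules, rises by 6.9 kcal/mol; both barriers are in electronic energy in the gas phase. From B3LYP-D3(BJ)/def2-SVP to M06-2X/def2-TZVP//B3LYP-D3(BJ)/def2-SVP the barrier, counted from the separated molecules, rises by 10.7 kcal/mol; both barriers are in electronic energy in the gas phase. From B3LYP-D3(BJ)/def2-SVP to ωB97X-D/6-311+G(d,p)//B3LYP-D3(BJ)/def2-SVP the barrier, counted from the separated molecules, rises by 6.8 kcal/mol; both barriers are in electronic energy in the gas phase.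

The continuum media come last. For toluene, the barrier, counted from the separated molecules, moves by 0.7 kcal/mol on the way from the gas phase into a conductor-like polarizable continuum model of toluene, at B3LYP-D3(BJ)/def2-SVP, in electronic energy: the two values count as about the same. The second toluene model adds a further entry: the barrier, counted from the separated molecules, moves by 0.3 kcal/mol on the way from the gas phase into the SMD (solvation model based on density) continuum model of toluene, at B3LYP-D3(BJ)/def2-SVP, in electronic energy: the two values count as about the same. For acetonitrile, the barrier, counted from the separated molecules, rises by 1.2 kcal/mol on the way from the gas phase into a conductor-like polarizable continuum model of acetonitrile, at B3LYP-D3(BJ)/def2-SVP, in electronic energy. The second acetonitrile model completes the series: the barrier, counted from the separated molecules, moves by 0.1 kcal/mol on the way from the gas phase into the SMD (solvation model based on density) continuum model of acetonitrile, at B3LYP-D3(BJ)/def2-SVP, in electronic energy: the two values count as about the same.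

The step ends in the ring. The calculation records a -29.8 kcal/mol reaction energy between the minima at the two ends of the path, in electronic energy at ωB97M-V/def2-TZVP//B3LYP-D3(BJ)/def2-SVP in the gas phase. The geometry's own level gives a -23.3 kcal/mol reaction energy between the minima at the two ends of the path, in electronic energy at B3LYP-D3(BJ)/def2-SVP in the gas phase. The step also has a -33.4 kcal/mol reaction energy between the separate, relaxed molecules of the two sides, in electronic energy at ωB97M-V/def2-TZVP//B3LYP-D3(BJ)/def2-SVP in the gas phase. The blind forecast of -29.0 kcal/mol for the reaction energy in electronic energy between the separate, relaxed molecules of the two sides at ωB97M-V/def2-TZVP//B3LYP-D3(BJ)/def2-SVP in the gas phase lies 4.4 kcal/mol over the calculated value.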